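`FC(F)(F)c1ccc(-[c:9]2[n:6][n:8][cH:4][n:11][n:7]2)cc1.CO[C:1]#[CH:5]`

How far does the barrier of this ring-forming reaction move when I change the group on C9, and what else changes along with it?

Let us draw one member in full: `FC(F)(F)c1ccc(-[c:9]2[n:6][n:8][cH:4][n:11][n:7]2)cc1.CO[C:1]#[CH:5]>>CO[C:1]1=[CH:5][C@@H:4]2[N:8]=[N:6][C@@:9]1(c1ccc(C(F)(F)F)cc1)[N:7]=[N:11]2`. The six-membered ring of `FC(F)(F)c1ccc(-[c:9]2[n:6][n:8][cH:4][n:11][n:7]2)cc1` holds four nitrogens, N6, N8, N7 and N11, and two carbons, C9 and C4, which stand opposite each other. The second molecule, `[CH:5]#[C:1]OC`, carries a methoxy group on C1 and a hydrogen on C5. In all six members two bonds form, C9-C1 and C4-C5, and the ring becomes the bridged frame of `CO[C:1]1=[CH:5][C@H:4]2[N:11]=[N:7][C@:9]1(c1ccc(C(F)(F)F)cc1)[N:6]=[N:8]2`. In that frame N6-N8 and N7-N11 rise to a double bond, the four C-N bonds end as single bonds, and C1-C5 drops from a triple to a double bond.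

What differs is the group on C9, and it sits directly on a reacting atom, the one that meets the methoxy-bearing C1. C4 carries a hydrogen throughout. Three members put a substituted phenyl ring on C9: `FC(F)(F)c1ccc(-[c:9]2[n:6][n:8][cH:4][n:11][n:7]2)cc1`, `O=[N+]([O-])c1cccc(-[c:9]2[n:6][n:8][cH:4][n:11][n:7]2)c1` and `COc1ccc(-[c:9]2[n:6][n:8][cH:4][n:11][n:7]2)cc1`. Two put a saturated carbon there: `CC[c:9]1[n:6][n:8][cH:4][n:11][n:7]1` and `COC(=O)C[c:9]1[n:6][n:8][cH:4][n:11][n:7]1`. In `Br[c:9]1[n:6][n:8][cH:4][n:11][n:7]1` a bromine stands on C9.

How high are the barriers? Energies are given in electronic energy at ωB97M-V/def2-TZVP//B3LYP-D3(BJ)/def2-SVP in the gas phase and a barrier is counted from the separated molecules, unless something else is named. Take the two rings bearing a trifluoromethyl or a nitro group: the barrier in electronic energy above the separated molecules at ωB97M-V/def2-TZVP//B3LYP-D3(BJ)/def2-SVP in the gas phase for the 4-(trifluoromethyl)phenyl member, 16.0 kcal/mol, and that for the 3-nitrophenyl member, 16.4 kcal/mol, are about the same. Among the two members with a saturated carbon on C9, the barrier in electronic energy above the separated molecules at ωB97M-V/def2-TZVP//B3LYP-D3(BJ)/def2-SVP in the gas phase for the ethyl member, 17.2 kcal/mol, and that for the (methoxycarbonyl)methyl member, 16.7 kcal/mol, are about the same. Setting the methoxy-bearing ring beside the bromine, the barrier in electronic energy above the separated molecules at ωB97M-V/def2-TZVP//B3LYP-D3(BJ)/def2-SVP in the gas phase for the 4-methoxyphenyl member, 17.1 kcal/mol, is higher than that for the bromo member, 16.0 kcal/mol. Across all six, the calculation spans a range of 1.2 kcal/mol between the lowest and the highest value of the barrier in electronic energy above the separated molecules at ωB97M-V/def2-TZVP//B3LYP-D3(BJ)/def2-SVP in the gas phase in the series.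

Which other quantity changes from member to member? Take the reaction energy. In rising order of the reaction energy in electronic energy between the separate, relaxed molecules of the two sides at ωB97M-V/def2-TZVP//B3LYP-D3(BJ)/def2-SVP in the gas phase: the (methoxycarbonyl)methyl member, -49.1 kcal/mol, and the ethyl member, -48.8 kcal/mol, and the bromo member, -48.1 kcal/mol, about the same; the 3-nitrophenyl member, -46.7 kcal/mol, and the 4-(trifluoromethyl)phenyl member, -46.3 kcal/mol, about the same; the 4-methoxyphenyl member, -44.4 kcal/mol.

Now the transition states themselves. For what comes next, charges are IAO charges and bond orders are Wiberg bond orders in the IAO basis, at B3LYP-D3(BJ)/def2-SVP. Where on the path does the saddle point lie? In the calculation, the transition state is early in all six members. Which of the two new bonds has come further in each member? For the phenyl-bearing members, C9-C1 at the transition state of the 4-(trifluoromethyl)phenyl member, 2.62 Å, is longer than C4-C5, 1.94 Å, C4-C5 at the transition state of the 3-nitrophenyl member, 1.91 Å, is shorter than C9-C1, 2.63 Å, and C9-C1 at the transition state of the 4-methoxyphenyl member, 2.58 Å, is longer than C4-C5, 1.94 Å. Turning to the bromine, at the transition state of the bromo member, C9-C1 is less advanced than C4-C5, with 2.61 Å for C9-C1 and 1.94 Å for C4-C5 at the transition state of the bromo member. The ester-bearing chain reads alike in form: C4-C5 at the transition state of the (methoxycarbonyl)methyl member, 1.97 Å, is shorter than C9-C1, 2.58 Å. The optimised structure of the remaining member has 2.28 Å for C9-C1 and 2.14 Å for C4-C5 at the transition state of the ethyl member.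

One quantity is left: what charge does the atom carrying the group hold at the saddle point? Among the phenyl-bearing members the calculation has C9 with a charge of 0.13 e at the transition state of the 4-(trifluoromethyl)phenyl member, C9 with a charge of 0.13 e at the transition state of the 3-nitrophenyl member and C9 with a charge of 0.14 e at the transition state of the 4-methoxyphenyl member. The other three show C9 with a charge of 0.19 e at the transition state of the ethyl member, C9 with a charge of 0.16 e at the transition state of the (methoxycarbonyl)methyl member and C9 with a charge of 0.06 e at the transition state of the bromo member.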